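`[CH:9]#[N+:8][O-:7].FC(F)(F)/[N:5]=[CH:2]/c1ccccc1>>FC(F)(F)[N:5]1[CH:9]=[N:8][O:7][C@H:2]1c1ccccc1`

`Cl[C:9]#[N+:8][O-:7].FC(F)(F)/[N:5]=[CH:2]/c1ccccc1>>FC(F)(F)[N:5]1[C:9](Cl)=[N:8][O:7][C@@H:2]1c1ccccc1`

The pair shown is made of two reactions of a single class: from left to right as drawn, a 1,3-dipolar cycloaddition of a nitrile oxide to an imine each time.

One atom separates the two structures: on C9 of the nitrile oxide, the hydrogen member carries a hydrogen atom and the chloro member a chlorine atom. The left-hand side of each reaction holds two separate molecules. One is that nitrile oxide, the chain C9, N8, O7, with C9 triple-bonded to N8, a positive formal charge on N8 and a negative one on O7. The other is the imine, shared by both members: N5 is double-bonded to C2, a trifluoromethyl group hangs on N5, and C2 carries a phenyl ring and a hydrogen atom. The right-hand side of each reaction holds one molecule with a ring of five atoms, running N5, C9, N8, O7, C2 and back to N5, and with neither formal charge left. Two bonds are new there, the same in both members: C9-N5 and O7-C2. No connection between two atoms is gone. C9-N8 is triple on the left-hand side and double on the right-hand side, and N5-C2 is double on the left-hand side and single on the right-hand side. The changed atom sits directly on C9 on both sides. C9 is itself an atom whose bonds change: on the left-hand side it is the end of the nitrile oxide, and on the right-hand side it is a ring carbon between N5 and N8.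

The four reaction energies are electronic energies, computed for the gas phase; the same structures, those optimised at B3LYP-D3(BJ)/def2-SVP, are used at both levels; which member has the lower, that is the more negative, reaction energy is said only for differences above 1.0 kcal/mol; both reaction energies are defined alike: the difference between the separate, relaxed molecules of the two sides, with the left-hand side subtracted.

The reaction energies at B3LYP-D3(BJ)/def2-SVP are -33.3 kcal/mol (the hydrogen member) and -39.3 kcal/mol (the chloro member); the difference comes to 6.0 kcal/mol, and the lower value belongs to the chloro member.

At B3LYP-D3(BJ)/def2-TZVP, -28.2 kcal/mol is computed as the reaction energy of the hydrogen member, -33.7 kcal/mol as that of the chloro member; the two differ by 5.5 kcal/mol, with the chloro member the lower.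

Subtracting the hydrogen member's reaction energy from the chloro member's gives the energy of a formal exchange: the chloro member's reaction forwards, the hydrogen member's backwards.

The shifts from B3LYP-D3(BJ)/def2-SVP to B3LYP-D3(BJ)/def2-TZVP are +5.1 kcal/mol (the hydrogen member) and +5.6 kcal/mol (the chloro member); that takes the difference from -6.0 kcal/mol to -5.5 kcal/mol: a change of 0.5 kcal/mol.

Within the class (79 counted pairs from 66 reactions), by size, reaction energies shift by 5.4 kcal/mol in the median and differences change by 0.6 kcal/mol; eight in ten differences change by no more than 1.3 kcal/mol; 66 pairs can be ranked at B3LYP-D3(BJ)/def2-SVP, and at B3LYP-D3(BJ)/def2-TZVP the ranking is unchanged in 58, reversed in none and lost, as too close, in 8; that count includes this pair.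

If the pair is a new one of this class, the difference at B3LYP-D3(BJ)/def2-SVP serves as the estimate at B3LYP-D3(BJ)/def2-TZVP, to within 1.3 kcal/mol eight times out of ten; of the 66 ranked pairs the ranking survives in 58; the 0.6 kcal/mol of a difference compares with 5.4 kcal/mol for a reaction energy on its own: at least double; the accuracy of either level is not what these counts test.

For this pair the rule is off by 0.5 kcal/mol, a miss within the 1.3 kcal/mol that covers eight pairs in ten; and the chloro member keeps the lower reaction energy from B3LYP-D3(BJ)/def2-SVP to B3LYP-D3(BJ)/def2-TZVP.

How often such an estimate holds was counted on some computed cases of the class; for further cases it may hold less often.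

With the geometries unchanged, a better level, ωB97M-V/def2-TZVP, gives reaction energies of -39.0 kcal/mol for the hydrogen member and -46.3 kcal/mol for the chloro member.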